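Trifluoromethyl member: `CC(=O)[N-:7]/[N+:6](C)=[N:8]/C(F)(F)F.Br[C:5]#[CH:1]>>CC(=O)[N:7]1[N:6](C)[N:8](C(F)(F)F)[CH:1]=[C:5]1Br`

Cyclopropyl member: `CC(=O)[N-:7]/[N+:6](C)=[N:8]/C1CC1.Br[C:5]#[CH:1]>>CC(=O)[N:7]1[N:6](C)[N:8](C2CC2)[CH:1]=[C:5]1Br`

The two reactions shown share their class: either one, taken from left to right as drawn, is a 1,3-dipolar cycloaddition of an azimine to an alkyne.

One group on one atom is all that changes from member to member: N8 carries a trifluoromethyl group in the trifluoromethyl member and a cyclopropyl group in the cyclopropyl member. Left-hand side, either member: two separate molecules. One is an open chain of three nitrogens, N7, N6 and N8, with an acetyl group and the formal minus charge on N7, a methyl group and the formal plus charge on N6, and a double bond between N6 and N8. The other is bromoacetylene, with hydrogen on C1, bromine on C5 and a triple bond C1-C5. Right-hand side: one neutral molecule, a ring of five atoms running N7, N6, N8, C1, C5. New in it are N8-C1 and N7-C5. N8-N6 drops to a single bond, C1-C5 drops to a double bond, and the formal charges are gone. No drawn bond is lost outright. The changed group sits directly on N8 on both sides, an atom whose bonds change: a chain end on the left, a ring atom on the right.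

The four reaction energies are electronic energies, computed for the gas phase; the same structures, those optimised at B3LYP-D3(BJ)/def2-SVP, are used at both levels; right-hand side less left-hand side, taken between the separate, relaxed molecules of the two sides: that is either member's reaction energy; two reaction energies within 1.0 kcal/mol of each other are too close to call; otherwise the more negative one is named as the lower.

The trifluoromethyl member's reaction energy at B3LYP/def2-SVP amounts to -59.9 kcal/mol, the cyclopropyl member's to -57.4 kcal/mol: a difference of 2.5 kcal/mol, and the trifluoromethyl member lies lower.

At B3LYP-D3(BJ)/def2-SVP the trifluoromethyl member shows a reaction energy of -68.3 kcal/mol, the cyclopropyl member one of -66.1 kcal/mol: a difference of 2.2 kcal/mol, and the trifluoromethyl member lies lower.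

Subtracting the trifluoromethyl member's reaction energy from the cyclopropyl member's gives the energy of a formal exchange: the cyclopropyl member's reaction forwards, the trifluoromethyl member's backwards.

Putting B3LYP-D3(BJ)/def2-SVP in place of B3LYP/def2-SVP shifts the trifluoromethyl member's reaction energy by -8.4 kcal/mol and the cyclopropyl member's by -8.7 kcal/mol: the difference goes from +2.5 kcal/mol to +2.2 kcal/mol, a change of 0.3 kcal/mol.

For this class the count runs over 590 pairs, which draw on 390 reactions: 0.5 kcal/mol is the median size of a difference's change, 8.0 kcal/mol that of a reaction energy's shift; in eight pairs out of ten the change is 0.9 kcal/mol or less; ranking is possible at B3LYP/def2-SVP for 477 pairs: at B3LYP-D3(BJ)/def2-SVP the ranking comes out the same in 439, opposite in none, too close to call in 38; this pair is one of the pairs counted for the class.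

If a pair is a new one of this class, estimate the difference at B3LYP-D3(BJ)/def2-SVP by the one at B3LYP/def2-SVP; eight times out of ten the two lie within 0.9 kcal/mol; the ranking is kept in 439 of 477 ranked pairs; for a single reaction energy the median shift is 8.0 kcal/mol: at least twice a difference's 0.5 kcal/mol; whether either level is right in itself, these counts do not say.

Carried over unchanged, this pair's difference would be off by 0.3 kcal/mol, within the 0.9 kcal/mol allowed; the ranking is the same both times: the trifluoromethyl member lies lower at B3LYP/def2-SVP and at B3LYP-D3(BJ)/def2-SVP.

How often such an estimate holds was counted on some computed cases of the class; for further cases it may hold less often.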